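What sits at the reacting atoms? In the reaction as drawn, `N#C[C:3]1=[C:1](c2ccco2)[C@H:7]2O[C@@H:5]1[CH:6]=[CH:9]2>>N#C[c:3]1[c:1](-c2ccco2)[cH:7]o[cH:5]1.[CH:9]#[CH:6]`, C3 carries a cyano group and C1 a furan ring, bonded through the ring carbon next to its oxygen. C5, C6, C7 and C9 each carry one hydrogen.

The step drawn here, read from left to right, is a retro-Diels-Alder loss of an alkyne from a 7-oxanorbornadiene to a furan.

What are the molecules on the two sides? On the left stands a single bicycle, `N#C[C:3]1=[C:1](c2ccco2)[C@@H:7]2[CH:9]=[CH:6][C@H:5]1O2`. C5 and C7 are its bridgeheads, and three bridges span them: the oxygen atom, the C1-C3 double bond and the C6-C9 double bond. On the right stand two molecules: the furan `N#Cc1cocc1-c1ccco1`, with the cyano group and the second furan ring on neighbouring carbons, and ethyne, `C#C`.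

Which bonds are gone, and which are new? Two bonds break: C7-C9 and C5-C6. No pair of atoms is newly joined. C6 and C9 leave as ethyne, where the bond between them is a triple bond. In the furan, written with alternating bonds, C7-C1 and C3-C5 rise to double bonds, and C1-C3 drops to a single bond.

The geometries come from B3LYP-D3(BJ)/def2-SVP and stay the same at both levels; reaction energies are differences between the separate, relaxed molecules of the two sides; electronic energies in the gas phase are used throughout.

This step's reaction energy is 20.4 kcal/mol at B3LYP-D3(BJ)/def2-SVP and 16.1 kcal/mol at B3LYP-D3(BJ)/def2-TZVP: the reaction energy shifts by -4.3 kcal/mol.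

Over 242 counted steps of this class, the shift has its median at -4.5 kcal/mol; -6.1 kcal/mol to -3.8 kcal/mol holds eight of ten; among those counted, this step lies inside that span.

For a further step in this class, the class's rule gives that step's reaction energy at B3LYP-D3(BJ)/def2-TZVP as the one at B3LYP-D3(BJ)/def2-SVP less 4.5 kcal/mol, with a margin of 1.6 kcal/mol, as far as that span reaches from the median; it is the shift's spread that the margin measures: how near either level comes to the true value is another matter.

Worked on this step, 20.4 kcal/mol less 4.5 kcal/mol makes 15.9 kcal/mol; the value computed at B3LYP-D3(BJ)/def2-TZVP is 16.1 kcal/mol; the two values lie 0.2 kcal/mol apart, inside the margin.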